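A methoxy group and a trimethylsilyloxy group sit on two neighbouring carbon atoms in the reaction `C[Si](C)(C)O[CH2:8][C:3][O:9]C>>C[Si](C)(C)O/[CH:8]=[CH:3]/[O:9]C`. The step drawn here, read from left to right, is a 1,2-shift of hydrogen in a singlet carbene. The reactant, `C[O:9][C:3][CH2:8]O[Si](C)(C)C`, is a neutral two-carbon chain with an oxygen substituent at each end. C3 is the carbene centre: it has two neighbours, C8 and O9, and bears no hydrogen. O9 links C3 to a methyl group, so the methoxy oxygen stands directly on the carbene carbon. C8 is a saturated carbon with four neighbours: C3, the oxygen of the trimethylsilyloxy group, the named hydrogen H8 and a second, unnamed hydrogen. The silicon atom carries three methyl groups and is joined to C8 through that oxygen. H8 is the atom that shifts, from C8 to the neighbouring C3. The H8-C8 bond breaks and the H8-C3 bond forms. In the same step, C8-C3 rises to a double bond. The chain of heavy atoms running from the silicon through its oxygen, C8, C3 and O9 to the methoxy methyl stays intact on both sides of the arrow. The product, `C[O:9]/[CH:3]=[CH:8]/O[Si](C)(C)C`, has a new carbon-carbon double bond: C3 now bears the former H8 and O9, C8 bears the silyloxy oxygen and one hydrogen, and the two oxygen atoms are drawn trans across the double bond. Barriers from the reactant at its lowest located minimum, in electronic energy, in the gas phase, on geometries optimised at B3LYP-D3(BJ)/def2-SVP. +0.1 kcal/mol: by so much this step's barrier moves from B3LYP/def2-SVP, 15.9 kcal/mol, to B3LYP-D3(BJ)/def2-SVP, 16.0 kcal/mol. For that change the class's median is +0.3 kcal/mol over 117 steps computed alike; eight of ten lie between 0.0 kcal/mol and +1.3 kcal/mol; this step lies inside that span. A small median move, +0.3 kcal/mol: what counts on a next step of this class computed alike is the allowance, 1.0 kcal/mol around the barrier at B3LYP/def2-SVP with the median added: it held in eight of ten or more of these steps. For this step too the sum came within the allowance: 16.2 kcal/mol, 0.2 kcal/mol from its barrier at B3LYP-D3(BJ)/def2-SVP; taken as it is, the barrier at B3LYP/def2-SVP misses that at B3LYP-D3(BJ)/def2-SVP by 0.1 kcal/mol; this step is itself among the 117 steps counted.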